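Take `CC(=O)[N-:8]/[N+:7](C)=[N:1]/C.FC(F)[C:3]#[CH:4]>>CC(=O)[N:8]1[N:7](C)[N:1](C)[C:3](C(F)F)=[CH:4]1`. Reading this as a synthetic chemist, I see two new bonds to make, N1-C3 and N8-C4, and none that breaks outright. N1-N7 drops to a single bond, and C3-C4 goes from triple to double as drawn. The step drawn here, read from left to right, is a 1,3-dipolar cycloaddition of an azimine to an alkyne.

On the left, the chain of three nitrogens runs N8, N7, N1. N8 carries the acetyl group and the negative charge, N7 carries a methyl group and the positive charge, and N1 carries the other methyl group. The alkyne has its difluoromethyl group on C3 and a hydrogen on C4. So N1 ends up bonded to the substituted carbon, N8 to the carbon with the hydrogen, and the product is a five-membered ring of N8, N7, N1, C3 and C4 with no formal charges.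

Two things are open. How high is the barrier between these two partners and that ring? And if several people quote a barrier for this one saddle point, how far apart do their numbers lie?

One convention comes ahead of any number: unless something else is named, an energy here is an electronic energy at ωB97M-V/def2-TZVP on geometries from B3LYP-D3(BJ)/def2-SVP in the gas phase, and a barrier is counted from the separated molecules. The calculation puts the step at a barrier of 8.3 kcal/mol in electronic energy above the separated molecules at ωB97M-V/def2-TZVP//B3LYP-D3(BJ)/def2-SVP in the gas phase.

That is one correct way of quoting it. Now keep the structures fixed and change only the method used for the energy. Side by side, on the geometries optimised at B3LYP-D3(BJ)/def2-SVP, the saddle point's and those of the minima on both sides, the barrier in electronic energy above the separated molecules in the gas phase comes to 2.3 kcal/mol at B3LYP-D3(BJ)/def2-SVP, 8.2 kcal/mol at B3LYP-D3(BJ)/def2-TZVP, 8.1 kcal/mol at ωB97X-D/6-311+G(d,p), 4.8 kcal/mol at ωB97X-D/def2-SVP and 8.3 kcal/mol at ωB97M-V/def2-TZVP.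

Each of these can be read against the level that produced the geometries. For the first comparison, going from B3LYP-D3(BJ)/def2-SVP to B3LYP-D3(BJ)/def2-TZVP//B3LYP-D3(BJ)/def2-SVP, in electronic energy in the gas phase, raises the barrier, counted from the separated molecules, by 5.9 kcal/mol. Next in line, going from B3LYP-D3(BJ)/def2-SVP to ωB97X-D/6-311+G(d,p)//B3LYP-D3(BJ)/def2-SVP, in electronic energy in the gas phase, raises the barrier, counted from the separated molecules, by 5.8 kcal/mol. And for the third, going from B3LYP-D3(BJ)/def2-SVP to ωB97X-D/def2-SVP//B3LYP-D3(BJ)/def2-SVP, in electronic energy in the gas phase, raises the barrier, counted from the separated molecules, by 2.5 kcal/mol.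

That leaves the question of where the step leads. The path closes with a -50.2 kcal/mol reaction energy in electronic energy between the minima at the two ends of the path at ωB97M-V/def2-TZVP//B3LYP-D3(BJ)/def2-SVP in the gas phase. The same path carries a -50.2 kcal/mol reaction energy in electronic energy between the minima at the two ends of the path at B3LYP-D3(BJ)/def2-SVP in the gas phase.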